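What can be read off the drawing before any number is asked for? The reactant `C/[C:3]([O:8][C:2]#N)=[CH:1]/C` is an alkene whose two carbons, C1 and C3, each carry a methyl group. C1 also bears a hydrogen. C3 bears the oxygen O8, and O8 is bonded to C2, the carbon of a cyano group. The product `C[C:3](=[O:8])[C@H:1](C)[C:2]#N` has the same methyl groups in the same places, but the cyano carbon C2 now sits on C1, and O8 belongs to a ketone at C3.

Which bonds must change, then? C2-O8 breaks. C1-C2 forms. C1-C3 drops to a single bond, and C3-O8 rises to a double bond. The four reacting atoms C1, C3, O8 and C2 form a ring of four atoms at the transition state, and the cyano group is handed from the oxygen to the carbon across it.

What would one make of this from the structures alone? The forecaster reasoned that a linear cyano group should be poorly suited to smooth overlap in a four-membered arrangement. It pictured the transition state as a tight ion pair, with C2 expected to be weakly bound to both O8 and C1. The forecaster thought that the bond from C2 to O8 would have to lengthen considerably before C2 could lean over toward C1. The new bond to C1 was expected to be only fractionally established. The forecaster concluded that the breaking bond would be further along than the forming one. For the barrier, the forecaster reasoned that charge separation should make it costly, while the pull toward the ketone and a stable cyanide-like fragment should keep it in bounds.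

How long are the two bonds at the saddle point? The calculation gives 1.48 Å for C2-O8 and 1.90 Å for C1-C2 at the transition state. On the breaking bond: the forecast of 1.95 Å for C2-O8 is 0.47 Å longer than the calculated value. On the forming bond: the forecast of 2.15 Å for C1-C2 is 0.25 Å longer than the calculated value.

Lengths alone do not say how much bonding is there, and a scale has to be fixed for that: by bond order is meant the Wiberg bond order in the IAO basis, by charge the IAO charge, at B3LYP-D3(BJ)/def2-SVP on the data set's geometries. On that scale the calculation finds a bond order of 0.80 for C2-O8 at the transition state and a bond order of 0.48 for C1-C2. What of the two bonds in the backbone of the ring? They show a bond order of 1.30 for C1-C3 and a bond order of 1.29 for C3-O8. On how far each of the first two has come: C2-O8 has made 32% of its change in bond order, and C1-C2 has made 46% of its change in bond order. On these two bonds set side by side: the blind forecast that C2-O8 would be further along than C1-C2 at the transition state is one that the numbers lean against: they put C1-C2 ahead, though not by enough on every measure for a firm call. Averaged, the two forming and breaking bonds have made 39% of their change in bond order on average at the transition state, and the transition state is early.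

Is there an ion pair in the charges? The calculation puts a charge of 0.21 e on C2 at the transition state, with a charge of -0.26 e on O8 and a charge of -0.26 e on C1.

Only now does the height come into question, and a convention is needed for it: energies are given in electronic energy at B3LYP-D3/TZVP in the gas phase, unless something else is named, and a barrier is counted from the reactant as the data set optimised it on its own. The RGD1 data set gives the energies, at B3LYP-D3/TZVP; ours, on the set's geometries, are the bond orders and charges, at B3LYP-D3(BJ)/def2-SVP; the set assigned the saddle point to this reaction with a trained classifier, and it reports no path followed from it at a DFT level. The data set lists this step in the opposite direction: the side told here as the reactant is the one that it lists as the product, and the barrier told here is counted from the data set's own energies of the saddle point and of that side.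

How high is the saddle point? The calculation gives a 60.7 kcal/mol barrier in electronic energy at B3LYP-D3/TZVP in the gas phase (above the reactant as the data set optimised it on its own). On the barrier: the blind forecast of 34.0 kcal/mol for the barrier in electronic energy at B3LYP-D3/TZVP in the gas phase (above the reactant as the data set optimised it on its own) lies 26.7 kcal/mol under the calculated value.

How do the two sides compare? The calculation gives a -27.7 kcal/mol reaction energy in electronic energy at B3LYP-D3/TZVP in the gas phase (between the molecules of the two sides, each as the data set optimised it on its own). And the way back, from the cyano ketone to the reactant? For that the calculation gives an 88.4 kcal/mol reverse barrier in electronic energy at B3LYP-D3/TZVP in the gas phase (above the product as the data set optimised it on its own).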